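`[CH:4]#[N+:9][S-:8].O=C(Oc1ccccc1)[CH:5]=[CH2:1]`

The ester group sits on C5 of the double bond in `O=C(Oc1ccccc1)[CH:5]=[CH2:1]`, and C1 at the other end carries hydrogens alone. In `[CH:4]#[N+:9][S-:8]`, C4 carries one hydrogen and is bonded to N9, which is bonded to S8; N9 bears the positive formal charge and S8 the negative one. The step as drawn is `[CH:4]#[N+:9][S-:8].O=C(Oc1ccccc1)[CH:5]=[CH2:1]>>O=C(Oc1ccccc1)[C@@H:5]1[CH:4]=[N:9][S:8][CH2:1]1`.

As drawn, from left to right, this step is a 1,3-dipolar cycloaddition of a nitrile sulfide to an alkene.

Two bonds form, C4-C5 and S8-C1. C5-C1 drops to a single bond, and C4-N9 is drawn triple on the left and double on the right. The product holds a five-membered ring.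

How easy should this addition be? The forecaster judged the nitrile sulfide to be a high-energy species with a small gap between its frontier orbitals. It reasoned that the ester group would pull electron density out of the double bond. It expected the addition to come easily.

And how much energy should the step release? The forecaster reasoned that two new sigma bonds would replace two pi bonds. It expected the high-energy dipole to release energy on becoming a ring with a normal carbon-nitrogen double bond. It assumed that a carbon-sulfur bond would be weaker than a carbon-oxygen bond. It still expected the step to give off energy on balance.

What, then, is the barrier? Energies are given in electronic energy at ωB97M-V/def2-TZVP//B3LYP-D3(BJ)/def2-SVP in the gas phase, unless something else is named, and a barrier is counted from the separated molecules. The saddle point stands at a barrier of 4.1 kcal/mol in electronic energy above the separated molecules at ωB97M-V/def2-TZVP//B3LYP-D3(BJ)/def2-SVP in the gas phase. The blind forecast of 10.0 kcal/mol for the barrier in electronic energy above the separated molecules at ωB97M-V/def2-TZVP//B3LYP-D3(BJ)/def2-SVP in the gas phase came out 5.9 kcal/mol too high.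

What happens when the motion of the nuclei enters? Including zero-point energy gives a barrier of 5.5 kcal/mol in electronic energy with zero-point energy above the separated molecules at ωB97M-V/def2-TZVP//B3LYP-D3(BJ)/def2-SVP in the gas phase. Enthalpy brings a barrier of 4.6 kcal/mol in enthalpy above the separated molecules at ωB97M-V/def2-TZVP//B3LYP-D3(BJ)/def2-SVP in the gas phase. The next kind of energy yields a barrier of 16.6 kcal/mol in free energy (harmonic, 1 atm) above the separated molecules at ωB97M-V/def2-TZVP//B3LYP-D3(BJ)/def2-SVP in the gas phase.

The treatment of low modes after Grimme places each vibration's entropy between that of a harmonic oscillator and that of a free rotor, closer to the rotor the softer the vibration, and keeps zero-point energy and enthalpy harmonic. This treatment yields a barrier of 17.3 kcal/mol in free energy (low modes after Grimme, 1 atm) above the separated molecules at ωB97M-V/def2-TZVP//B3LYP-D3(BJ)/def2-SVP in the gas phase.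

The standard state comes next. The calculation has a barrier of 14.7 kcal/mol in free energy (harmonic, 1 M) above the separated molecules at ωB97M-V/def2-TZVP//B3LYP-D3(BJ)/def2-SVP in the gas phase. Beside it stands a barrier of 15.4 kcal/mol in free energy (low modes after Grimme, 1 M) above the separated molecules at ωB97M-V/def2-TZVP//B3LYP-D3(BJ)/def2-SVP in the gas phase.

From where else can the count start? The two partners can form a complex, and that minimum is a starting point of its own. From there the saddle point stands at a barrier of 11.5 kcal/mol in electronic energy above the complex of the two partners at ωB97M-V/def2-TZVP//B3LYP-D3(BJ)/def2-SVP in the gas phase. The same zero carries a barrier of 13.3 kcal/mol in free energy (harmonic, 1 M) above the complex of the two partners at ωB97M-V/def2-TZVP//B3LYP-D3(BJ)/def2-SVP in the gas phase.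

Where does the step lead?

The path has a reaction energy of -42.6 kcal/mol in electronic energy between the minima at the two ends of the path at ωB97M-V/def2-TZVP//B3LYP-D3(BJ)/def2-SVP in the gas phase.

The geometry method gives a reaction energy of -34.6 kcal/mol in electronic energy between the minima at the two ends of the path at B3LYP-D3(BJ)/def2-SVP in the gas phase.

The step also shows a reaction energy of -52.1 kcal/mol in electronic energy between the separate, relaxed molecules of the two sides at ωB97M-V/def2-TZVP//B3LYP-D3(BJ)/def2-SVP in the gas phase.

The blind forecast of -45.0 kcal/mol for the reaction energy in electronic energy between the separate, relaxed molecules of the two sides at ωB97M-V/def2-TZVP//B3LYP-D3(BJ)/def2-SVP in the gas phase came out 7.1 kcal/mol too high.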